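How high is the barrier for this ring to give up its sulfur dioxide, and which number do I quote?

Start with the reactant as drawn, `CCC(=O)[C:6]1=[CH:9][CH2:7][S:5](=O)(=O)[C@H:4]1C`. The ring has five members. S5 carries two oxygens and is bonded to both C4 and C7. C4 bears a methyl group, C7 is a methylene, and C6 bears a propanoyl group and is double-bonded to C9. The step as drawn is `CCC(=O)[C:6]1=[CH:9][CH2:7][S:5](=O)(=O)[C@H:4]1C>>CCC(=O)/[C:6]([CH:9]=[CH2:7])=[CH:4]/C.O=[S:5]=O`. Both C4-S5 and C7-S5 break. C6-C4 rises to a double bond, C7-C9 rises to a double bond, and C9-C6 drops to a single bond.

The step drawn here, read from left to right, is a cheletropic loss of sulfur dioxide from a 3-sulfolene to a diene.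

What should that cost? The forecaster reasoned that two strong carbon-sulfur bonds would break while only conjugation would be gained, mistakenly leaving out the net gain of a carbon-carbon π bond. It concluded that the step should be uphill in electronic energy. The propanoyl group on C6 should conjugate with the new diene and stabilise the product. The forecaster thought the methyl group on C4 would slightly weaken C4-S5. Both the barrier and the reaction energy were expected to sit below those of the bare ring.

Now for your second question. There is one saddle point here, and each kind of energy quotes its height with a number of its own.

What follows is electronic energy at ωB97M-V/def2-TZVP on geometries from B3LYP-D3(BJ)/def2-SVP in the gas phase wherever nothing else is named, with each barrier counted from the reactant at its lowest located minimum. The calculation finds a barrier of 37.8 kcal/mol in electronic energy above the reactant at its lowest located minimum at ωB97M-V/def2-TZVP//B3LYP-D3(BJ)/def2-SVP in the gas phase. On the height of that climb, the blind forecast of 32.0 kcal/mol for the barrier in electronic energy above the reactant at its lowest located minimum at ωB97M-V/def2-TZVP//B3LYP-D3(BJ)/def2-SVP in the gas phase came out 5.8 kcal/mol too low.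

Now take the kinds of energy in turn. Zero-point energy brings a barrier of 35.8 kcal/mol in electronic energy with zero-point energy above the reactant at its lowest located minimum at ωB97M-V/def2-TZVP//B3LYP-D3(BJ)/def2-SVP in the gas phase. Enthalpy comes next, with a barrier of 36.2 kcal/mol in enthalpy above the reactant at its lowest located minimum at ωB97M-V/def2-TZVP//B3LYP-D3(BJ)/def2-SVP in the gas phase.

The free energy of activation is the gap in free energy between the saddle point and the reactant, the quantity that enters a rate expression. The harmonic treatment offers a barrier of 35.0 kcal/mol in free energy (harmonic, 1 atm) above the reactant at its lowest located minimum at ωB97M-V/def2-TZVP//B3LYP-D3(BJ)/def2-SVP in the gas phase. Going from electronic energy to free energy (harmonic, 1 atm) at B3LYP-D3(BJ)/def2-SVP in the gas phase lowers the barrier, counted from the reactant at its lowest located minimum, by 2.8 kcal/mol. Its counterpart at the other standard state is a barrier of 35.0 kcal/mol in free energy (harmonic, 1 M) above the reactant at its lowest located minimum at ωB97M-V/def2-TZVP//B3LYP-D3(BJ)/def2-SVP in the gas phase. Treating the low modes after Grimme yields a barrier of 35.1 kcal/mol in free energy (low modes after Grimme, 1 atm) above the reactant at its lowest located minimum at ωB97M-V/def2-TZVP//B3LYP-D3(BJ)/def2-SVP in the gas phase. That treatment at the other standard state yields a barrier of 35.1 kcal/mol in free energy (low modes after Grimme, 1 M) above the reactant at its lowest located minimum at ωB97M-V/def2-TZVP//B3LYP-D3(BJ)/def2-SVP in the gas phase.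

That leaves the question of where the step leads. The path ends at a 3.1 kcal/mol reaction energy in electronic energy between the minima at the two ends of the path at B3LYP-D3(BJ)/def2-SVP in the gas phase. Its two ends also carry a 15.8 kcal/mol reaction energy in electronic energy between the minima at the two ends of the path at ωB97M-V/def2-TZVP//B3LYP-D3(BJ)/def2-SVP in the gas phase. The products reach a 20.8 kcal/mol reaction energy in electronic energy between the separate, relaxed molecules of the two sides at ωB97M-V/def2-TZVP//B3LYP-D3(BJ)/def2-SVP in the gas phase. The blind forecast of 12.0 kcal/mol for the reaction energy in electronic energy between the separate, relaxed molecules of the two sides at ωB97M-V/def2-TZVP//B3LYP-D3(BJ)/def2-SVP in the gas phase came out 8.8 kcal/mol too low.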